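Which bonds are made and broken in the step `C[C:6](=[CH2:3])[CH-:9][N+:7]#[C:1]c1cccc([N+](=O)[O-])c1>>C[C:6]1=[CH:9][N:7]=[C:1](c2cccc([N+](=O)[O-])c2)[CH2:3]1`, and what is each molecule? The step drawn here, read from left to right, is a 1,5-electrocyclisation of a C-vinyl nitrile ylide.

One bond has to be made: C1-C3, between two carbons that share no bond on the left of the arrow. No pair of bonded atoms comes apart as drawn, and the other changes lie in the multiplicity of bonds already present. C1-N7 is a triple bond in the reactant and a double bond in the product. C6-C3 drops to a single bond. C9-C6 rises to a double bond.

The reactant is an open-chain molecule with formal charges on two neighbouring atoms, minus on C9 and plus on N7. Its atoms C3, C6, C9, N7 and C1 lie in a row, and the new bond joins the two ends of that row. The product is a five-membered ring with one nitrogen atom, and as drawn it carries no formal charge on C9 or N7.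

At one end of the row, C1 is the nitrile carbon of the ylide and bears the meta-nitrophenyl ring. At the other end, C3 is a methylene end with two hydrogens, and it is the ring's methylene carbon in the product. C6 bears a methyl group, and C9 bears one hydrogen.

A reaction energy here is the product side's energy less the reactant side's, taken between the reactant and the product, each at its lowest located minimum; the class is one in which one molecule becomes another; a single level serves throughout, B3LYP-D3(BJ)/def2-SVP in the gas phase, for geometries and harmonic frequencies too. In electronic energy the reaction energy is -45.6 kcal/mol, with zero-point energy -43.7 kcal/mol: this step's correction comes to +1.9 kcal/mol. With the count of molecules unchanged no vibration is won from free motion or lost to it; each vibration holds zero-point energy even at absolute zero, and the correction comes from how stiff the vibrations are on either side. Across all classes, over 14,077 computed steps in which one molecule becomes another (none larger than 26 non-hydrogen atoms), the middle one of the corrections is 0.0 kcal/mol; four in five stay between -0.9 kcal/mol and +1.8 kcal/mol; for a step whose class is not counted, that gives: the electronic reaction energy as it stands, margin 1.8 kcal/mol. The 99 steps counted for this class have their median correction at +1.9 kcal/mol, and four in five of the corrections lie between +1.6 kcal/mol and +2.1 kcal/mol; the step told here stands inside that range. The class's rule gives a further step's reaction energy with zero-point energy as its electronic reaction energy plus 1.9 kcal/mol, give or take 0.3 kcal/mol, that range's farthest reach from its median; both margins are on the correction between the two kinds of energy, neither on the level's own error. This step by the coarser rule: -45.6 kcal/mol unchanged, against -43.7 kcal/mol from the calculation, a gap of 1.9 kcal/mol, outside that rule's margin of 1.8 kcal/mol. The class's rule on this step: -45.6 kcal/mol plus 1.9 kcal/mol gives -43.7 kcal/mol, which is the computed value to the tenth; on this step the class's rule is the closer of the two.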